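Notes to self on one step, drawn as `Fc1c(F)c(F)c([N:7]=[N+:8]=[N-:3])c(F)c1F.C[Se][CH:9]=[CH2:5]>>C[Se][C@H:9]1[N:3]=[N:8][N:7](c2c(F)c(F)c(F)c(F)c2F)[CH2:5]1`.

The forecaster reasoned at first sight that the pentafluorophenyl ring would drain electron density from the azide. The forecaster thought that the methylseleno group would act as a strong donor and make the alkene electron rich.

The step drawn here, read from left to right, is a 1,3-dipolar cycloaddition of an azide to an alkene. Partner A is `[N-:3]=[N+:8]=[N:7]c1c(F)c(F)c(F)c(F)c1F`, which bears N3, N7 and N8, and partner B is `[CH2:5]=[CH:9][Se]C`, which bears C5 and C9.

Reading the drawing: N7 carries the fluorinated ring and N3 is the terminal nitrogen of the azide chain. C9 carries the selenium, which also bears a methyl group, and C5 is the methylene end of the alkene. The product is a five-membered ring. The new bonds are N7-C5 and N3-C9. C5-C9 drops to a single bond, and N7-N8 drops to a single bond too.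

From there the forecaster argued that C5 would be the nucleophilic end of the alkene and that N7 would turn electron poor through the fluorinated ring. It expected the selenium lone pair to relieve positive character at C9, so that N3-C9 could lag behind. The forecaster concluded that N7-C5 should be the more advanced bond at the transition state, with a clearly shorter distance than N3-C9. On the barrier, the forecaster reasoned that the pairing of these two molecules should lower it. The forecaster expected the loss of translational and rotational freedom to add to the free energy, and it expected the pentafluorophenyl ring to pay for bending out of the azide plane. The forecaster pictured the alkene already pyramidalizing at the transition state with both new bonds still clearly longer than in the product. It concluded that the transition state would be central.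

Now to the calculation, starting with the shape of the path. The path runs in one stage, and along the path N3-C9 and N7-C5 change together.

Where do the two new bonds stand at the saddle point? The optimised structure has an N7-C5 distance of 2.11 Å at the transition state. The forecast of 2.05 Å for N7-C5 came out 0.06 Å too short, which counts as a hit. The other new bond comes in at an N3-C9 distance of 2.15 Å. The forecast of 2.35 Å for N3-C9 came out 0.20 Å too long. The finished ring then has an N7-C5 distance of 1.47 Å at the product end of the path and an N3-C9 distance of 1.48 Å.

Next, the bonding. Charges are IAO charges and bond orders are Wiberg bond orders in the IAO basis, at B3LYP-D3(BJ)/def2-SVP. The saddle point carries an N7-C5 bond order of 0.34 at the transition state and an N3-C9 bond order of 0.36, with a synchronicity of 0.99 at the transition state. The bonds already drawn in the two molecules carry an N7-N8 bond order of 1.36 at the transition state, a C5-C9 bond order of 1.53 and an N3-N8 bond order of 2.10. How far has each new bond travelled? N7-C5 has covered 35% of the way to its product bond order, and N3-C9 has covered 36% of the way to its product bond order. The two forming bonds have made 36% of their change in bond order on average. The blind forecast that the transition state would be central does not hold: the transition state is early.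

What passes between the two molecules at that point? Partner B has given up 0.11 e of charge at the transition state, and partner A has taken up 0.11 e of charge at the transition state. The frontier orbitals of the separate molecules come next: partner B has the HOMO of partner B at -5.7 eV at B3LYP-D3(BJ)/def2-SVP and partner A has the LUMO of partner A at -1.8 eV at B3LYP-D3(BJ)/def2-SVP. The gap from the HOMO of partner B to the LUMO of partner A at B3LYP-D3(BJ)/def2-SVP, 3.9 eV, is smaller than the gap from the HOMO of partner A to the LUMO of partner B at B3LYP-D3(BJ)/def2-SVP, 6.9 eV.

Energies come last. The level is ωB97X-D/def2-TZVP//B3LYP-D3(BJ)/def2-SVP in the gas phase, the energies are given in free energy (low modes after Grimme, 1 M) and a barrier is counted from the separated molecules, unless something else is named. What does it take to bend the two molecules into the saddle-point shape, and what comes back from their contact? The 22.1 kcal/mol of electronic energy to distort partner A, the 8.0 kcal/mol of electronic energy to distort partner B and the electronic interaction energy of -17.0 kcal/mol between them add up to the barrier of 13.1 kcal/mol in electronic energy above the separated molecules at B3LYP-D3(BJ)/def2-SVP in the gas phase. The electronic distortion energy of partner A at B3LYP-D3(BJ)/def2-SVP in the gas phase, 22.1 kcal/mol, is larger than that of partner B, 8.0 kcal/mol. Going from the gas phase to the SMD (solvation model based on density) continuum model of toluene at B3LYP-D3(BJ)/def2-SVP, in electronic energy, lowers the barrier, counted from the separated molecules, by 1.2 kcal/mol. For the polar medium, going from the gas phase to a conductor-like polarizable continuum model of acetonitrile at B3LYP-D3(BJ)/def2-SVP, in electronic energy, raises the barrier, counted from the separated molecules, by 1.4 kcal/mol.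

Where does the product end up relative to the starting molecules? The calculation arrives at a -10.9 kcal/mol reaction energy between the separate, relaxed molecules of the two sides, in free energy (low modes after Grimme, 1 M) at ωB97X-D/def2-TZVP//B3LYP-D3(BJ)/def2-SVP in the gas phase. And the height of the climb? Keeping the structures of the saddle point and of the minima on both sides as B3LYP-D3(BJ)/def2-SVP gave them, the barrier in free energy (low modes after Grimme, 1 M) above the separated molecules in the gas phase is 25.9 kcal/mol at B3LYP-D3(BJ)/def2-SVP, 23.6 kcal/mol at B3LYP-D3(BJ)/6-31G(d), 29.2 kcal/mol at M06-2X/6-31G(d), 30.6 kcal/mol at ωB97X-D/def2-SVP and 34.4 kcal/mol at ωB97X-D/def2-TZVP. The blind forecast of 22.0 kcal/mol for the barrier in free energy (low modes after Grimme, 1 M) above the separated molecules at ωB97X-D/def2-TZVP//B3LYP-D3(BJ)/def2-SVP in the gas phase came out 12.4 kcal/mol too low.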